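A: Start with the drawing, `C/[CH:4]=[N+:2](/C(O)O)[O-:1]`. C4 carries a methyl group and one hydrogen and is doubly bonded to N2. N2 holds the formal positive charge and bears two further groups: O1, with the formal negative charge, and a carbon that carries two hydroxyl groups.

B: And the product?

A: It is `C[CH:4]1[O:1][N:2]1C(O)O`. O1 is now attached to C4 as well as to N2, so the drawn molecule contains a small ring of carbon, oxygen and nitrogen. The methyl group stays on C4 and the dihydroxymethyl group stays on N2. Both formal charges are gone.

B: Which bonds have to change, then?

A: C4-O1 forms. C4-N2 drops to a single bond. Nothing leaves and nothing is transferred; the atoms stay the same throughout.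

B: What does the saddle point look like?

A: There the reacting atoms C4, O1 and N2 form a ring of three atoms. The saddle point and the minima on both sides of it were optimised at B3LYP-D3(BJ)/def2-SVP in the gas phase; every other level is a single point on those geometries.

B: So the open questions are these. How high is the climb to that saddle point? How far does the number differ from one level to another? Before any energy, give me the convention.

A: Here it is: barriers are counted from the minimum at the reactant end of the path; unless something else is named they are given in electronic energy, in the gas phase, at B3LYP-D3(BJ)/def2-SVP.

B: Shifts before barriers, please. What does leaving out the D3(BJ) term in the single point do?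

A: For that change, set against B3LYP-D3(BJ)/def2-SVP, B3LYP/def2-SVP//B3LYP-D3(BJ)/def2-SVP moves the barrier, counted from the minimum at the reactant end of the path, by 0.2 kcal/mol, which counts as about the same, both in electronic energy in the gas phase.

B: Next in line?

A: Set against B3LYP-D3(BJ)/def2-SVP, M06-2X/def2-TZVP//B3LYP-D3(BJ)/def2-SVP lowers the barrier, counted from the minimum at the reactant end of the path, by 2.4 kcal/mol, both in electronic energy in the gas phase.

B: And the remaining one?

A: Set against B3LYP-D3(BJ)/def2-SVP, ωB97M-V/def2-TZVP//B3LYP-D3(BJ)/def2-SVP lowers the barrier, counted from the minimum at the reactant end of the path, by 4.9 kcal/mol, both in electronic energy in the gas phase.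

B: Now the barriers themselves, in the same order of levels.

A: For the closure of C4-O1, on the geometries optimised at B3LYP-D3(BJ)/def2-SVP, the saddle point's and those of the minima on both sides, the barrier in electronic energy above the minimum at the reactant end of the path in the gas phase comes to 57.0 kcal/mol at B3LYP-D3(BJ)/def2-SVP, 57.2 kcal/mol at B3LYP/def2-SVP, 54.6 kcal/mol at M06-2X/def2-TZVP and 52.1 kcal/mol at ωB97M-V/def2-TZVP.

B: One question is left. Where does the ring-closed minimum lie relative to the open one?

A: The geometry's own level yields a reaction energy in electronic energy between the minima at the two ends of the path at B3LYP-D3(BJ)/def2-SVP in the gas phase that comes to 16.7 kcal/mol.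

B: The next?

A: That single point has a reaction energy in electronic energy between the minima at the two ends of the path at B3LYP/def2-SVP//B3LYP-D3(BJ)/def2-SVP in the gas phase that comes to 16.2 kcal/mol.

B: Go on.

A: Then comes a reaction energy in electronic energy between the minima at the two ends of the path at M06-2X/def2-TZVP//B3LYP-D3(BJ)/def2-SVP in the gas phase that comes to 7.9 kcal/mol.

B: And the fourth?

A: The calculation finds a reaction energy in electronic energy between the minima at the two ends of the path at ωB97M-V/def2-TZVP//B3LYP-D3(BJ)/def2-SVP in the gas phase that comes to 9.0 kcal/mol.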